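`[H]/N=[C:7](/C)[NH2:8].C[CH2:3]C`

C3-C7 forms and H3-N8 forms, C3-H3 breaks and C7-N8 breaks, as drawn in `[H]/N=[C:7](/C)[NH2:8].C[CH2:3]C>>[H]/N=[C:7](/C)[CH:3](C)C.[NH3:8]`. The bonds that change in this step: a carbon-carbon bond forms, a hydrogen-nitrogen bond forms, a carbon-hydrogen bond breaks and a carbon-nitrogen bond breaks; the members of its class, steps that start from two molecules, drawn from a public data set and recomputed here, share this pattern. For the class it counts which bonds change and which of them share an atom, nothing else in the molecules; no member has more than 10 non-hydrogen atoms.

Two neutral molecules go in, with no charge drawn on any atom, and neither holds a ring as drawn. One is acetamidine. Its central carbon, C7, carries a methyl group, a double bond to an imine nitrogen that bears one hydrogen, and a single bond to N8, the nitrogen of the amino group. N8 has two hydrogens of its own, and C7 has none. The other molecule is propane. Its middle carbon, C3, carries two methyl groups and two hydrogens, and one of those hydrogens is H3. The two bonds that break lie one in each molecule. Each new bond joins an atom of propane to an atom of acetamidine: C3 to C7, H3 to N8. At the saddle point the reacting atoms form a ring of four atoms, running from C3 through H3 to N8, on to C7 and back to C3. The new bond at C7 gives an imine in which C7 bears an isopropyl group in place of the amino group, and C3 now bears C7, two methyl groups and one hydrogen. The new bond at N8 makes it the nitrogen of ammonia.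

B3LYP-D3(BJ)/def2-SVP for energies, geometries and harmonic frequencies alike, ideal gases at 298.15 K and 1 atm each; in this class two molecules meet at the saddle point, and barriers count from the separated molecules. A Gibbs free energy of activation adds to the electronic barrier the changes in zero-point energy, thermal enthalpy and, times minus the temperature, entropy. In free energy the barrier of this step reads 91.8 kcal/mol, in electronic energy 82.1 kcal/mol: they differ by the correction, +9.7 kcal/mol. +12.3 kcal/mol is the entropy term by itself: where two molecules moved and turned freely, one unit does so at the saddle point, and the rest has become vibration. Among 130 steps of this class the correction runs from +8.3 kcal/mol to +11.2 kcal/mol in four cases of five, with +9.7 kcal/mol as its median; the step told here lies inside that range. An estimate for a further step of the class: its electronic barrier and 9.7 kcal/mol on top, give or take 1.5 kcal/mol; at least four counted steps in five bear that out. Here: 91.8 kcal/mol by the sum, 91.8 kcal/mol by the calculation: 0.0 kcal/mol apart, inside the margin.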